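In this case, two small molecules carry all the groups that matter, and those around the reacting atoms can be read directly from the drawing: `C/[CH:2]=[N+:5](/C)[O-:8].CCC[C:9](C)=[CH2:6]>>CCC[C@@:9]1(C)[O:8][N:5](C)[C@H:2](C)[CH2:6]1`. C2 carries a methyl group and a hydrogen and is doubly bonded to N5. N5 bears a methyl group of its own as well as O8; it holds the formal positive charge, and O8 holds the formal negative charge. On the other partner, the double bond runs from C6, a methylene end, to C9, which carries a methyl group and a propyl chain. In the product `CCC[C@:9]1(C)[CH2:6][C@@H:2](C)[N:5](C)[O:8]1`, C2-C6 forms and O8-C9 forms, so a ring of five atoms closes, while C2-N5 drops to a single bond and C6-C9 drops to a single bond.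

As drawn, from left to right, this step is a 1,3-dipolar cycloaddition of a nitrone to an alkene.

The saddle point and the minima on both sides were optimised at B3LYP-D3(BJ)/def2-SVP, and every other level below is a single point on those structures. The transition state is exo, and its reacting atoms form a ring of five atoms. How high is the barrier to this saddle point, and how far does its number differ from one level to another? What energy does each level assign to the whole step?

Unless something else is named, barriers are counted from the separated molecules and given in electronic energy, in the gas phase, at B3LYP-D3(BJ)/def2-SVP. The shifts come before the barriers, with the levels in alphabetical order of their names. The first level shares its functional with the level of the geometry and takes another basis set: set against B3LYP-D3(BJ)/def2-SVP, B3LYP-D3(BJ)/def2-TZVP//B3LYP-D3(BJ)/def2-SVP raises the barrier, counted from the separated molecules, by 5.7 kcal/mol; both barriers are in electronic energy in the gas phase. Another functional and another basis set come next: set against B3LYP-D3(BJ)/def2-SVP, M06-2X/6-311+G(d,p)//B3LYP-D3(BJ)/def2-SVP raises the barrier, counted from the separated molecules, by 5.0 kcal/mol; both barriers are in electronic energy in the gas phase. The following level keeps the basis set of the geometry's level and takes another functional: set against B3LYP-D3(BJ)/def2-SVP, PBE0-D3(BJ)/def2-SVP//B3LYP-D3(BJ)/def2-SVP moves the barrier, counted from the separated molecules, by 0.7 kcal/mol: the two values count as about the same; both barriers are in electronic energy in the gas phase. Functional and basis set both differ from the geometry's level in the next case: set against B3LYP-D3(BJ)/def2-SVP, ωB97M-V/def2-TZVP//B3LYP-D3(BJ)/def2-SVP raises the barrier, counted from the separated molecules, by 5.8 kcal/mol; both barriers are in electronic energy in the gas phase. The last level keeps the basis set once again: set against B3LYP-D3(BJ)/def2-SVP, ωB97X-D/def2-SVP//B3LYP-D3(BJ)/def2-SVP raises the barrier, counted from the separated molecules, by 2.7 kcal/mol; both barriers are in electronic energy in the gas phase.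

How high, then, are the barriers themselves? One set of structures, the saddle point and the minima on both sides as optimised at B3LYP-D3(BJ)/def2-SVP, gives a barrier in electronic energy above the separated molecules in the gas phase of 10.1 kcal/mol at B3LYP-D3(BJ)/def2-SVP, 15.8 kcal/mol at B3LYP-D3(BJ)/def2-TZVP, 15.1 kcal/mol at M06-2X/6-311+G(d,p), 9.4 kcal/mol at PBE0-D3(BJ)/def2-SVP, 15.9 kcal/mol at ωB97M-V/def2-TZVP and 12.8 kcal/mol at ωB97X-D/def2-SVP.

Now the reaction energies of the step, in the same order of levels. For the geometry's own level, the calculation gives a -28.5 kcal/mol reaction energy at B3LYP-D3(BJ)/def2-SVP in the gas phase, in electronic energy, between the separate, relaxed molecules of the two sides. Next stands a -20.7 kcal/mol reaction energy at B3LYP-D3(BJ)/def2-TZVP//B3LYP-D3(BJ)/def2-SVP in the gas phase, in electronic energy, between the separate, relaxed molecules of the two sides. Then comes a -32.3 kcal/mol reaction energy at M06-2X/6-311+G(d,p)//B3LYP-D3(BJ)/def2-SVP in the gas phase, in electronic energy, between the separate, relaxed molecules of the two sides. The series continues with a -35.2 kcal/mol reaction energy at PBE0-D3(BJ)/def2-SVP//B3LYP-D3(BJ)/def2-SVP in the gas phase, in electronic energy, between the separate, relaxed molecules of the two sides. After that stands a -32.1 kcal/mol reaction energy at ωB97M-V/def2-TZVP//B3LYP-D3(BJ)/def2-SVP in the gas phase, in electronic energy, between the separate, relaxed molecules of the two sides. The series closes with a -35.4 kcal/mol reaction energy at ωB97X-D/def2-SVP//B3LYP-D3(BJ)/def2-SVP in the gas phase, in electronic energy, between the separate, relaxed molecules of the two sides.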